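`C[C:2](=[O:9])/[CH:4]=[CH:5]\[O:3][C:1](=O)c1ccc(C#N)cc1>>C/[C:2]([O:9][C:1](=O)c1ccc(C#N)cc1)=[CH:4]/[CH:5]=[O:3]`

`C[C:2](=[O:9])/[CH:4]=[CH:5]\[O:3][CH:1]=O>>C/[C:2]([O:9][CH:1]=O)=[CH:4]/[CH:5]=[O:3]`

As drawn, from left to right, either reaction is a 1,5-shift of an acyl group between the two oxygens of an enol ester of a 1,3-dicarbonyl compound.

The backbone stays the same in the 4-cyanophenyl member and the hydrogen member. Each starts from a methyl ketone, with C2 as the carbonyl carbon and O9 as the carbonyl oxygen. C2 is joined to C4, and C4 is double-bonded to C5. C5 carries O3, the enol oxygen, and O3 holds the acyl group through its carbonyl carbon, C1.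

In each reaction the acyl group changes oxygens: O9-C1 forms and O3-C1 breaks. The chain between the two oxygens rearranges with it. C2-C4 rises to a double bond, C5-O3 rises to a double bond, O9-C2 drops to a single bond and C4-C5 drops to a single bond.

The one change from one member to the other is the group on C1. In the 4-cyanophenyl member, C1 carries a benzene ring with a cyano group on the ring carbon opposite the point of attachment. In the hydrogen member, C1 carries a hydrogen atom, which makes the acyl group a formyl group. In both, the group stands directly on C1, the atom that carries the forming bond and the breaking bond.

Each product keeps its group on C1 and is an enol ester. O9 is now the enol oxygen on C2, which also carries the methyl group, and C5 is an aldehyde carbon with O3 as its carbonyl oxygen.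

One set of geometries, from B3LYP-D3(BJ)/def2-SVP, serves both levels; the kind of energy and the medium stay the same throughout: electronic energy, in the gas phase; either member's barrier starts from the reactant at its lowest located minimum; which barrier is the lower is said only for gaps over 1.0 kcal/mol.

At B3LYP-D3(BJ)/def2-SVP one finds a barrier of 18.6 kcal/mol for the 4-cyanophenyl member and of 14.5 kcal/mol for the hydrogen member; between the two lies a gap of 4.1 kcal/mol, the hydrogen member being the lower.

The 4-cyanophenyl member comes to a barrier of 18.5 kcal/mol at B3LYP-D3(BJ)/def2-TZVP, the hydrogen member to one of 14.5 kcal/mol; between the two lies a gap of 4.0 kcal/mol, the hydrogen member being the lower.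

The change from B3LYP-D3(BJ)/def2-SVP to B3LYP-D3(BJ)/def2-TZVP moves the 4-cyanophenyl member's barrier by -0.1 kcal/mol and the hydrogen member's by 0.0 kcal/mol; with its sign, as the hydrogen member's barrier less the 4-cyanophenyl member's, the gap reads -4.1 kcal/mol and then -4.0 kcal/mol: a move of 0.1 kcal/mol.

Taking the counted pairs of the class together, 311 pairs of 235 reactions, the sizes of the moves have these medians: 0.3 kcal/mol for a barrier, 0.3 kcal/mol for a gap; for eight of ten gaps the move is 0.7 kcal/mol or less; among the 175 pairs with a called gap at B3LYP-D3(BJ)/def2-SVP the order is the same at B3LYP-D3(BJ)/def2-TZVP for 144, the other way round for none and too close to call for 31; this pair is among those counted.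

For a further pair of this class, carry the gap over from B3LYP-D3(BJ)/def2-SVP to B3LYP-D3(BJ)/def2-TZVP unchanged and allow 0.7 kcal/mol, which covers eight cases of ten; a barrier by itself moves by 0.3 kcal/mol in the median, no further than a gap (0.3 kcal/mol); these numbers are on the change of level alone, not on how true either level is.

This pair's own move of the gap, 0.1 kcal/mol, lies within the 0.7 kcal/mol that covers eight cases of ten; the pair's order holds: the hydrogen member has the lower barrier at B3LYP-D3(BJ)/def2-SVP and at B3LYP-D3(BJ)/def2-TZVP.

How often such an estimate holds was counted on some computed cases of the class; for further cases it may hold less often.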